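`c1(nc(s[c:4]1[C:5](=O)[N:1]1[C@H:9]([CH2:7][CH2:8][CH2:6][CH2:2]1)[c:3]1[nH]c(c(O)c(n1)C(NCc1ccc(F)cc1)=O)=O)C)C`

We begin with what hangs on the moving ring. At N1 sits the amide carbon C5, and through C4 that carbonyl group leads to a thiazole ring with two methyl groups. At C9 sits C3, a member of a six-membered ring with two nitrogens, a hydroxyl group, a ring carbonyl and a carboxamide that runs out to a para-fluorobenzyl group. We put the whole molecule on the board: `c1(nc(s[c:4]1[C:5](=O)[N:1]1[C@H:9]([CH2:7][CH2:8][CH2:6][CH2:2]1)[c:3]1[nH]c(c(O)c(n1)C(NCc1ccc(F)cc1)=O)=O)C)C`.

What happens here is a piperidine ring passing out of its chair. The atoms in play are C2, C6, C8, C7, C9 and N1. Four of them, C2, C6, C8 and C7, are plain methylene carbons, C9 is a stereocentre with one hydrogen, and N1 and C9 are bonded to each other, which puts both substituents on neighbouring ring atoms. A neural network potential named OrbMol v2 gave both geometries and energies.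

The drawing leaves several questions open, and we take them in turn. How does C3 stand on C9 at the start, axial or equatorial? The chair is the one in which C3 on C9 is axial. The path starts from this chair, which need not be the lower one. Where does the ring arrive? A chair stands at the start and a twist-boat at the end. Does N1 stay pyramidal along the way, or does it go flat? In the chair the sum of the three bond angles at N1 is about 355°, at the saddle point 357°, in the twist-boat about 360°. Does the amide stay flat about C5-N1 at the top of the path? The departure from flat about C5-N1 is about 10° at the saddle. How much ring pucker is left at the top? The total pucker of the ring reads 0.54 Å at the saddle point, against 0.55 Å in the chair and 0.71 Å in the twist-boat. The potential stands in for ωB97M-V in def2-TZVPD.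

Now we turn to the energies and draw the curve. Gas-phase electronic energy is meant, counted from the starting minimum. We write a 7.0 kcal/mol barrier at the top of the curve. The path was followed from one starting conformer. The step ends 3.0 kcal/mol above its start. Beside that we note 4.0 kcal/mol for the reverse step. This is the first leg of a ring inversion; the way on to the other chair was not computed.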